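`COC(=O)C[C:2]#[N+:3][S-:4].C[CH:7]=[CH2:8]`

Both reactions start from the same dipole, `COC(=O)C[C:2]#[N+:3][S-:4]`, whose chain runs from C2 through N3 to S4, with a methylene carrying the ester group on C2. The partner is an alkene with a methylene end at C8 and one substituent at C7: `[CH2:8]=[CH:7]C` in the methyl member, `[CH2:8]=[CH:7]c1nccs1` in the thiazol-2-yl member. The new bonds are C2-C8 and S4-C7 in both. The one change is the group on C7, and it stands directly on an atom that gains a bond.

What should that change do? The forecaster reasoned that methyl would offer no conjugation at C7. It reasoned that the thiazole ring would spread out whatever charge or unpaired density built up at C7. Conjugation with the ring should narrow the frontier gap with the dipole in either direction. The forecaster expected the thiazol-2-yl member to have the lower barrier, by the amount that a conjugating aryl group would usually bring in place of an alkyl group.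

The level is ωB97M-V/def2-TZVP//B3LYP-D3(BJ)/def2-SVP in the gas phase and the energies are given in electronic energy, unless something else is named; a barrier is counted from the separated molecules. The blind forecast that the thiazol-2-yl member would have the lower barrier holds: the barrier in electronic energy above the separated molecules at ωB97M-V/def2-TZVP//B3LYP-D3(BJ)/def2-SVP in the gas phase for the thiazol-2-yl member, 6.2 kcal/mol, is lower than that for the methyl member, 9.2 kcal/mol. On the size of the difference, the blind forecast of 2.5 kcal/mol for the gap by which the thiazol-2-yl member would lie below the other, both barriers taken in electronic energy above the separated molecules at ωB97M-V/def2-TZVP//B3LYP-D3(BJ)/def2-SVP in the gas phase, came out 0.5 kcal/mol too small, which counts as a hit.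

What does the swap at C7 do to the barrier, stated from one member to the other? In the calculation, the barrier in electronic energy above the separated molecules at ωB97M-V/def2-TZVP//B3LYP-D3(BJ)/def2-SVP in the gas phase of the thiazol-2-yl member lies 3.0 kcal/mol below that of the methyl member.

What happens at the transition states? By bond order is meant the Wiberg bond order in the IAO basis, at B3LYP-D3(BJ)/def2-SVP. The transition state is early in both members.

The varied group sits on C7. The bond to ask about now is S4-C7, the one that ends on that atom. In the optimised structures, S4-C7 at the transition state of the methyl member, 2.86 Å, is shorter than that bond at the transition state of the thiazol-2-yl member, 2.93 Å.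

The other new bond, C2-C8, joins C8 to C2, at the end of the alkene away from the varied group. For that bond's length and for how far the forming pair has come, the two members are about the same in the C2-C8 distance and the mean share of their change in bond order that the two forming bonds have made, all at the transition state.

How evenly do the two new bonds grow? The synchronicity at the transition state of the thiazol-2-yl member, 0.81, is smaller than that at the transition state of the methyl member, 0.91.

Where does the step end? Each product, `COC(=O)CC1=NS[C@H](C)C1` and `COC(=O)CC1=NS[C@H](c2nccs2)C1`, holds a ring of five atoms. The reaction energy in electronic energy between the separate, relaxed molecules of the two sides at ωB97M-V/def2-TZVP//B3LYP-D3(BJ)/def2-SVP in the gas phase for the methyl member, -55.9 kcal/mol, is lower than that for the thiazol-2-yl member, -53.9 kcal/mol.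

The pair has a second set of barriers as well. The barrier in electronic energy above the separated molecules at B3LYP-D3(BJ)/def2-SVP in the gas phase for the thiazol-2-yl member, -0.7 kcal/mol, is lower than that for the methyl member, 4.7 kcal/mol.

Does the S4-C7 distance at the transition state go along with the barrier here?

In this pair the lower barrier in electronic energy above the separated molecules at ωB97M-V/def2-TZVP//B3LYP-D3(BJ)/def2-SVP in the gas phase goes with the longer S4-C7 distance at the transition state.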